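On the left of `CC(=O)N(C)[C:1]1=[CH:9][C@@H:2](C)[O:4][C:6](=O)[CH2:3]1>>CC(=O)N(C)[C:1](/[CH:9]=[CH:2]/C)=[CH2:3].O=[C:6]=[O:4]`, a nitrogen bearing a methyl group and an acetyl group sits on C1, and C1 is doubly bonded to C9, which carries one hydrogen. The neighbouring C2 carries a methyl group and the ring oxygen O4. O4 is bonded to the carbonyl carbon C6, and C6 to the methylene carbon C3, which is bonded to C1. The ring of the reactant has six members, one of them oxygen.

The step drawn here, read from left to right, is a retro-hetero-Diels-Alder loss of carbon dioxide from a 3,6-dihydro-2-pyranone to a diene.

C3-C6 breaks and C2-O4 breaks. C3-C1 rises to a double bond, C9-C2 rises to a double bond and O4-C6 rises to a double bond, while C1-C9 drops to a single bond. How high is the saddle point of this step? And how does that figure depend on the kind of energy, on the level of theory and on the medium?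

To put a number on it, the level is ωB97M-V/def2-TZVP//B3LYP-D3(BJ)/def2-SVP in the gas phase and the energies are given in electronic energy, unless something else is named; a barrier is counted from the reactant at its lowest located minimum. The calculation gives a barrier of 34.4 kcal/mol in electronic energy above the reactant at its lowest located minimum at ωB97M-V/def2-TZVP//B3LYP-D3(BJ)/def2-SVP in the gas phase.

Zero-point energy is the next term, and with it the step has a barrier of 32.5 kcal/mol in electronic energy with zero-point energy above the reactant at its lowest located minimum at ωB97M-V/def2-TZVP//B3LYP-D3(BJ)/def2-SVP in the gas phase.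

The next term is the heat taken up at constant pressure in passing from the starting molecule to the saddle point. For this step that heat appears as a barrier of 32.5 kcal/mol in enthalpy above the reactant at its lowest located minimum at ωB97M-V/def2-TZVP//B3LYP-D3(BJ)/def2-SVP in the gas phase.

Free energy comes next, and the step has a barrier of 32.7 kcal/mol in free energy (harmonic, 1 atm) above the reactant at its lowest located minimum at ωB97M-V/def2-TZVP//B3LYP-D3(BJ)/def2-SVP in the gas phase.

The treatment of the low modes is a further choice, which yields a barrier of 32.5 kcal/mol in free energy (low modes after Grimme, 1 atm) above the reactant at its lowest located minimum at ωB97M-V/def2-TZVP//B3LYP-D3(BJ)/def2-SVP in the gas phase.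

What of the standard state? The harmonic treatment yields a barrier of 32.7 kcal/mol in free energy (harmonic, 1 M) above the reactant at its lowest located minimum at ωB97M-V/def2-TZVP//B3LYP-D3(BJ)/def2-SVP in the gas phase.

What happens when the geometries stay as they are and the level of theory changes? The barrier in electronic energy above the reactant at its lowest located minimum in the gas phase, always with the saddle point and the minima on both sides as optimised at B3LYP-D3(BJ)/def2-SVP, comes to 28.7 kcal/mol at B3LYP-D3(BJ)/def2-SVP, 26.0 kcal/mol at B3LYP-D3(BJ)/def2-TZVP, 35.9 kcal/mol at M06-2X/def2-TZVP, 33.2 kcal/mol at PBE0-D3(BJ)/def2-SVP and 34.4 kcal/mol at ωB97M-V/def2-TZVP.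

Continuum models of two solvents come last. Going from the gas phase to a conductor-like polarizable continuum model of acetonitrile at B3LYP-D3(BJ)/def2-SVP, in electronic energy, lowers the barrier, counted from the reactant at its lowest located minimum, by 3.7 kcal/mol. The second solvent is treated by the same model. Going from the gas phase to a conductor-like polarizable continuum model of toluene at B3LYP-D3(BJ)/def2-SVP, in electronic energy, lowers the barrier, counted from the reactant at its lowest located minimum, by 1.9 kcal/mol.

The step ends with a reaction energy in electronic energy between the minima at the two ends of the path at ωB97M-V/def2-TZVP//B3LYP-D3(BJ)/def2-SVP in the gas phase that comes to 0.2 kcal/mol. The calculation also finds a reaction energy in electronic energy between the minima at the two ends of the path at B3LYP-D3(BJ)/def2-SVP in the gas phase that comes to -1.1 kcal/mol.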